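The reactant `C[C:7](=O)[C@@:8]1(C)[CH:2]=[CH:4][C:5](C(=O)C(F)(F)F)=[CH:9]1` is built on a five-membered carbon ring. C8 is the one ring carbon without a hydrogen or a ring double bond, and it carries a methyl group and an acetyl group, whose carbonyl carbon is C7. C8 has two ring neighbours, C2 and C9. C2 is double-bonded to C4, and C9 is double-bonded to C5. C5 carries the trifluoroacetyl group. C9 thus stands directly beside the carbon with that group, while C4 lies between C2 and C5.

The acetyl group can leave C8 for either neighbour. The shift to the remote carbon is drawn as `C[C:7](=O)[C@@:8]1(C)[CH:2]=[CH:4][C:5](C(=O)C(F)(F)F)=[CH:9]1>>C[C:7](=O)[C@@H:2]1[C:8](C)=[CH:9][C:5](C(=O)C(F)(F)F)=[CH:4]1`. In it C7-C2 forms and C7-C8 breaks. C8-C9 and C4-C5 rise to double bonds, and C2-C4 and C5-C9 drop to single bonds. The shift towards the group is the other branch, `C[C:7](=O)[C@:8]1(C)[CH:2]=[CH:4][C:5](C(=O)C(F)(F)F)=[CH:9]1>>C[C:7](=O)[C@@H:9]1[C:8](C)=[CH:2][CH:4]=[C:5]1C(=O)C(F)(F)F`. Either enantiomer can take either path, although this branch happens to be drawn from the mirror image of the reactant above. Here C7-C9 forms and C7-C8 breaks. C8-C2 and C5-C4 rise to double bonds, and C9-C5 and C4-C2 drop to single bonds. Each receiving carbon keeps its hydrogen, and the methyl group stays on C8 in both products. In `C[C:7](=O)[C@@H:9]1[C:8](C)=[CH:2][CH:4]=[C:5]1C(=O)C(F)(F)F` the acetyl-bearing carbon is bonded directly to the carbon with the trifluoroacetyl group, and in `C[C:7](=O)[C@H:2]1[CH:4]=[C:5](C(=O)C(F)(F)F)[CH:9]=[C:8]1C` these two carbons are separated by C4 and also by the path through C8 and C9.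

The forecaster pictured C7 bridging C8 and the receiving carbon at the transition state, with the five ring carbons forming one delocalized array. The forecaster reasoned that the ring fragment would carry a share of negative charge, concentrated on the two ends and the centre of that array. For the shift to C2, the forecaster reasoned that C5 would be the centre, so that the trifluoroacetyl group should help to spread the charge. For the shift to C9, the forecaster reasoned that C5 would be a nodal position, and that the group would give almost no electronic help. In addition, the forecaster expected that on the way to C9 the acetyl group would come into direct contact with the trifluoroacetyl group. The forecaster reasoned that both effects would point the same way. The forecaster expected that the shift to the remote carbon would have the lower barrier, and it guessed a definite margin between the two paths.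

Unless something else is named, an energy here is an electronic energy at ωB97M-V/def2-TZVP on geometries from B3LYP-D3(BJ)/def2-SVP in the gas phase, and a barrier is counted from the reactant at its lowest located minimum. On the ordering of the two barriers, the blind forecast that the shift to the remote carbon path would have the lower barrier does not hold: the barrier in electronic energy above the reactant at its lowest located minimum at ωB97M-V/def2-TZVP//B3LYP-D3(BJ)/def2-SVP in the gas phase on the shift towards the group path, 24.6 kcal/mol, is lower than that on the shift to the remote carbon path, 27.9 kcal/mol. The blind forecast of 2.5 kcal/mol for the gap by which the shift to the remote carbon path would lie below the other, both barriers taken in electronic energy above the reactant at its lowest located minimum at ωB97M-V/def2-TZVP//B3LYP-D3(BJ)/def2-SVP in the gas phase, came out 5.8 kcal/mol too large.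

In the calculation, the shift towards the group path is favoured over the shift to the remote carbon path, of the paths computed. Put as a single figure, the barrier in electronic energy above the reactant at its lowest located minimum at ωB97M-V/def2-TZVP//B3LYP-D3(BJ)/def2-SVP in the gas phase of the shift towards the group path lies 3.3 kcal/mol below that of the shift to the remote carbon path.

Each path can now be followed to its transition state. The bond orders are of Wiberg's kind, in the IAO basis, at B3LYP-D3(BJ)/def2-SVP. The transition state is central in both paths. The optimised structure on the first branch has C7-C2 at 2.01 Å and C7-C8 at 2.03 Å at the transition state of the shift to the remote carbon path, and at the transition state of the shift to the remote carbon path, C7-C8 is further along than C7-C2. The second branch has C7-C9 at 2.06 Å and C7-C8 at 2.01 Å at the transition state of the shift towards the group path, and at the transition state of the shift towards the group path, C7-C9 is less advanced than C7-C8. Set side by side, the two paths are about the same in the C7-C8 distance, the mean share of their change in bond order that the two forming and breaking bonds have made and the synchronicity, all at the transition state.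

The two sides of each reaction can be compared as well: the reaction energy in electronic energy between the separate, relaxed molecules of the two sides at ωB97M-V/def2-TZVP//B3LYP-D3(BJ)/def2-SVP in the gas phase on the shift to the remote carbon path, -2.3 kcal/mol, is higher than that on the shift towards the group path, -6.1 kcal/mol. The geometries also carry energies of their own, and for the two barriers the barrier in electronic energy above the reactant at its lowest located minimum at B3LYP-D3(BJ)/def2-SVP in the gas phase on the shift towards the group path, 21.1 kcal/mol, is lower than that on the shift to the remote carbon path, 25.0 kcal/mol.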